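Seeing `O(C)c1c(OC)c(cc(c1)-n1c(-[c:6]2ccc(O)[c:5]([cH:8]2)O)csc1=S)OC.[CH3:3]>>c1c([C:6]2=CC=C([C:5]([C@@H:8]2[CH3:3])O)O)n(c(=S)s1)-c1cc(OC)c(OC)c(c1)OC`, the forecaster thought at once of the ring with the two hydroxyl groups. In kind, the step is an attack of a small carbon radical on a ring carbon of a six-membered aromatic ring.

Which atoms take part? The structures show one new bond, C8-C3. In the substrate C8 bears a hydrogen and lies in the ring between C5, which carries a hydroxyl group, and C6, which carries the five-membered ring with nitrogen and sulfur. In the product C8 holds the methyl group as well, and C5 is drawn as a radical carbon.

What would the addition release? The forecaster reasoned that the strong new carbon-carbon bond would outweigh the stabilization lost from the ring. The step should release energy, though less than addition to a simple alkene would.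

What would help the attack? The spin of the new radical should spread over C5, C6 and the ring carbon para to C8. The forecaster expected the hydroxyl group at C5 to give some stabilization. The ring at C6 might add delocalization, and the forecaster thought a twist in that ring would limit the benefit. It expected no strong polar acceleration from the methyl radical.

How high should the barrier be? The forecaster expected the electronic barrier to sit under that of plain benzene. Joining two species into one should then cost entropy, and new vibrational modes should offset that only in part; the forecaster mistakenly counted zero-point effects as an offset too, though in such an addition they raise the barrier.

How long should the forming bond be? The forecaster argued that the transition state should be early. It expected a long forming bond, slightly longer than for benzene because the step should be somewhat more favorable.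

Now the calculation. The source of the energies and coordinates is OrbMol v2 (a neural network potential). Barriers start from the isolated molecules, as gas-phase free energy (298 K, 1 atm, low modes treated after Grimme).

How high is the climb? The step carries a barrier of 18.3 kcal/mol. The blind guess of 16.0 kcal/mol for the barrier was 2.3 kcal/mol too low. The path was traced from one initial conformer.

What separates the two sides? The step comes with a reaction energy of -4.9 kcal/mol, between the isolated, relaxed molecules of the two sides.

What of the ring bonds at C8? The calculation returns a C5-C8 distance of 1.38 Å at the start of the path and C6-C8 measuring 1.40 Å at the path's reactant end. Next come C5-C8 measuring 1.40 Å in the transition structure and C6-C8 measuring 1.42 Å in the transition structure. Then come C5-C8 measuring 1.49 Å at the product end and C6-C8 measuring 1.51 Å at the product end.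

And the new bond? The optimised structures show C8-C3 measuring 1.55 Å at the product end, and then C8-C3 measuring 2.19 Å in the transition state. The guess of 2.29 Å for C8-C3 proved 0.10 Å too long. The potential approximates ωB97M-V in def2-TZVPD. To match DFT on similar steps, the energy of the separated reactants was raised by four tenths of a kcal/mol.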